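`CC[C:8]#[N+:1][N-:4]C.C[C:6]#[CH:5]`

The ring of atoms in which the bonds change, at the saddle point, has five members: C8, N1, N4, C5 and C6, in `CC[C:8]#[N+:1][N-:4]C.C[C:6]#[CH:5]>>CC[c:8]1[n:1][n:4](C)[cH:5][c:6]1C`. The step drawn here, read from left to right, is a 1,3-dipolar cycloaddition of a nitrile imine to an alkyne.

First molecule, `CC[C:8]#[N+:1][N-:4]C`: neither this one nor its partner holds a ring as drawn. Its reacting part is a chain of three atoms, C8, N1, N4. C8 carries an ethyl group and is joined to N1 by a triple bond. N1 carries the formal positive charge and has no substituent beyond its two chain neighbours. N4 carries the formal negative charge and a methyl group, and is joined to N1 by a single bond. The two ends of the chain, C8 and N4, are the atoms that take up new bonds.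

Second molecule, `C[C:6]#[CH:5]`, is propyne. C6 is the inner alkyne carbon and carries the methyl group; C5 is the terminal carbon and carries the hydrogen. They are joined by a triple bond.

Two bonds form. C8-C6 joins the ethyl-bearing carbon to the methyl-bearing alkyne carbon. N4-C5 joins the methyl-bearing nitrogen to the hydrogen-bearing alkyne carbon. C8-N1, triple on the left, drops to a double bond in the Kekulé form of the product. C6-C5, triple on the left, drops to a double bond in that form as well. Nothing leaves: every atom of both molecules ends up in the product.

The product, `CC[c:8]1[n:1][n:4](C)[cH:5][c:6]1C`, is a pyrazole, with a new five-membered ring closed by the two new bonds. The formal charges on N1 and N4 are gone, and N1 still bears no substituent.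

Counted from the separated molecules; in this class two molecules meet at the saddle point; all at B3LYP-D3(BJ)/def2-SVP, geometries and harmonic frequencies too, as ideal gases at 298.15 K and 1 atm each. From electronic to Gibbs free energy a barrier adds three changes: zero-point energy, thermal enthalpy, and entropy times minus the temperature. The barrier goes from 6.2 kcal/mol in electronic energy to 18.2 kcal/mol in free energy: by +12.0 kcal/mol. Two molecules become one unit at the saddle point, so free motion turns into vibration: the entropy term alone comes to +11.6 kcal/mol. 108 reactions of the class are counted: their median correction is +12.3 kcal/mol, and four of five run from +11.3 kcal/mol to +13.9 kcal/mol; here it lies inside that range. Among these reactions a correction of +12.3 kcal/mol brought the electronic barrier to the one in free energy, within a margin of 1.6 kcal/mol, in at least four cases in five. 6.2 kcal/mol plus 12.3 kcal/mol makes 18.5 kcal/mol; computed: 18.2 kcal/mol; the gap, 0.3 kcal/mol, lies inside the margin.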